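In the azomethine imine `CC(=O)[N-:9][N+:5](C)=[CH2:6]`, C6 is a methylene end joined to N5 by a double bond. N5 carries a methyl group and a formal positive charge. N9, at the other end of the chain, carries an acetyl group and a formal negative charge. The chain therefore offers two different ends: a carbon with two hydrogen atoms and a nitrogen with an acyl substituent. In the alkyne `C[C:1]#[CH:2]`, C1 bears a methyl group and C2 bears a hydrogen atom, and the two are joined by a triple bond. The alkyne likewise has two different ends.

C6 and N9 each take one alkyne carbon, and two orientations exist. On the substituted carbon at carbon path, C6-C1 and N9-C2 form, as in `CC(=O)[N-:9][N+:5](C)=[CH2:6].C[C:1]#[CH:2]>>CC(=O)[N:9]1[N:5](C)[CH2:6][C:1](C)=[CH:2]1`, and the product is `CC(=O)[N:9]1[CH:2]=[C:1](C)[CH2:6][N:5]1C`. On the substituted carbon at nitrogen path, C6-C2 and N9-C1 form, as in `CC(=O)[N-:9][N+:5](C)=[CH2:6].C[C:1]#[CH:2]>>CC(=O)[N:9]1[N:5](C)[CH2:6][CH:2]=[C:1]1C`, and the product is `CC(=O)[N:9]1[C:1](C)=[CH:2][CH2:6][N:5]1C`. Each product is a five-membered ring. In both orientations C6-N5 drops to a single bond, and the triple bond of the alkyne becomes a double bond.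

The forecaster reasoned that the acetyl group would leave C6 as an electrophilic end. It reasoned that the methyl group of the alkyne would polarize the triple bond. C2 should carry the larger coefficient in the occupied pi orbital, and C1 should tolerate positive character best. Pairing C6 with C2 should suit that polarization, and it should keep the alkyne methyl group away from the methylene carbon and from the methyl group on N5. Pairing C6 with C1 would bring the methyl group close to the methylene carbon, and it would leave positive character on the less stabilized C2. The forecaster expected that the substituted carbon at nitrogen path would have the lower barrier, and it expected that the gap between the paths would be clear.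

Unless something else is named, an energy here is an electronic energy at ωB97M-V/def2-TZVP on geometries from B3LYP-D3(BJ)/def2-SVP in the gas phase, and a barrier is counted from the separated molecules. The blind forecast that the substituted carbon at nitrogen path would have the lower barrier does not hold: the barrier in electronic energy above the separated molecules at ωB97M-V/def2-TZVP//B3LYP-D3(BJ)/def2-SVP in the gas phase on the substituted carbon at carbon path, 12.6 kcal/mol, is lower than that on the substituted carbon at nitrogen path, 14.0 kcal/mol. The blind forecast of 2.0 kcal/mol for the gap by which the substituted carbon at nitrogen path would lie below the other, both barriers taken in electronic energy above the separated molecules at ωB97M-V/def2-TZVP//B3LYP-D3(BJ)/def2-SVP in the gas phase, came out 3.4 kcal/mol too large.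

The two saddle points can now be opened up. The charges are IAO charges and the bond orders are of Wiberg's kind, in the IAO basis, at B3LYP-D3(BJ)/def2-SVP. The transition state is early in both paths. Each path has two new bonds to follow, one between two carbons and one from nitrogen to carbon. C6-C1 stands at 33% of its change in bond order at the transition state of the substituted carbon at carbon path, and N9-C2 stands at 22% of its change in bond order. Turning to the other orientation, C6-C2 stands at 33% of its change in bond order at the transition state of the substituted carbon at nitrogen path, and N9-C1 stands at 19% of its change in bond order.

The two products differ only in the ring position of the former alkyne methyl group. The reaction energy in electronic energy between the separate, relaxed molecules of the two sides at ωB97M-V/def2-TZVP//B3LYP-D3(BJ)/def2-SVP in the gas phase on the substituted carbon at nitrogen path, -62.7 kcal/mol, and that on the substituted carbon at carbon path, -61.9 kcal/mol, are about the same.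

The comparison of the two saddle points comes next. The substituted carbon at carbon path is favoured over the substituted carbon at nitrogen path, of the paths computed. As to the size of the gap, the barrier in electronic energy above the separated molecules at ωB97M-V/def2-TZVP//B3LYP-D3(BJ)/def2-SVP in the gas phase of the substituted carbon at carbon path lies 1.4 kcal/mol below that of the substituted carbon at nitrogen path. A second reading of the same two saddle points comes from the method of the geometries: the barrier in electronic energy above the separated molecules at B3LYP-D3(BJ)/def2-SVP in the gas phase on the substituted carbon at nitrogen path, 8.8 kcal/mol, and that on the substituted carbon at carbon path, 8.7 kcal/mol, are about the same.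

The charges on the ring atoms are the remaining contrast between the paths. The optimised structures show N9 with a charge of -0.33 e at the transition state of the substituted carbon at carbon path, C1 with a charge of -0.05 e and C2 with a charge of -0.21 e. The rival saddle point has N9 with a charge of -0.35 e at the transition state of the substituted carbon at nitrogen path, C2 with a charge of -0.27 e and C1 with a charge of 0.03 e. At the methylene end, the charge on C6 at the transition state of the substituted carbon at nitrogen path, -0.13 e, is more positive than that at the transition state of the substituted carbon at carbon path, -0.18 e. Does the charge on C6 at the transition state go along with the barrier here?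

In this pair the lower barrier in electronic energy above the separated molecules at ωB97M-V/def2-TZVP//B3LYP-D3(BJ)/def2-SVP in the gas phase goes with the more negative charge on C6 at the transition state.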